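Here one place changes and nothing else: the benzene ring hanging on the carbon next to the alkyne. Five rings are tried there: pentafluorophenyl in `[CH:9]#[C:7]C(C)(C)c1c(F)c(F)c(F)c(F)c1F`, 2-methoxyphenyl in `C#CC(C)(C)c1ccccc1OC`, 4-bromophenyl in `C#CC(C)(C)c1ccc(Br)cc1`, 3-(trifluoromethyl)phenyl in `C#CC(C)(C)c1cccc(C(F)(F)F)c1` and 3-cyanophenyl in `C#CC(C)(C)c1cccc(C#N)c1`. That carbon also carries two methyl groups and has no hydrogen, and the alkyne ends in a hydrogen. The other reactant is the same each time, `[Cl:6][C:1][Cl:2]`, a lone carbon with two chlorines on it.

What all five share is simple to draw. The carbon of the other reactant is C1, with Cl2 and Cl6 on it. The alkyne carbons are C7, bonded to the carbon that holds the benzene ring and the methyl groups, and C9, the end carbon with its hydrogen. Written out with labels for the pentafluorophenyl member, the step is `[Cl:6][C:1][Cl:2].CC(C)(c1c(F)c(F)c(F)c(F)c1F)[C:7]#[CH:9]>>CC(C)(c1c(F)c(F)c(F)c(F)c1F)[C:7]1=[CH:9][C@:1]1([Cl:6])[Cl:2]`. Two bonds form, C1-C9 and C1-C7, and both go to the same carbon. C9-C7 is a triple bond in the alkyne and a double bond in the product. Both chlorines stay on C1 as drawn. The product, `CC(C)(C1=CC1(Cl)Cl)c1c(F)c(F)c(F)c(F)c1F` in that member, carries a three-membered ring. Nothing on the benzene ring changes in the drawing, and neither do the methyl groups. Each member makes its own version of that product, for instance `COc1ccccc1C(C)(C)C1=CC1(Cl)Cl` with the methoxy group.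

Where do the five differ? Only in what sits on the benzene ring, and every one of those groups lies beyond the carbon bonded to C7. None of them is bonded to C1, C7 or C9 as drawn. Sorted by place on the ring, they fall into three sets. The pentafluorophenyl and 2-methoxyphenyl rings have a group at an ortho position, on the ring carbon right beside the point of attachment; the pentafluorophenyl ring has fluorine at both ortho positions, both meta positions and the para position. The 3-(trifluoromethyl)phenyl and 3-cyanophenyl rings have their group at a meta position, and their ortho positions hold hydrogen. The 4-bromophenyl ring has bromine at the para position, straight across from the point of attachment.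

The drawings leave me with two plain questions. How high is the climb from the separated molecules to the transition state for each ring? And what else changes from member to member along with that climb?

First the footing for the energies: unless something else is named, an energy here is an electronic energy at ωB97M-V/def2-TZVP on geometries from B3LYP-D3(BJ)/def2-SVP in the gas phase, and a barrier is counted from the separated molecules. Start with the two rings that have an ortho group: the calculation finds that the barrier in electronic energy above the separated molecules at ωB97M-V/def2-TZVP//B3LYP-D3(BJ)/def2-SVP in the gas phase for the pentafluorophenyl member, 0.8 kcal/mol, and that for the 2-methoxyphenyl member, 1.2 kcal/mol, are about the same. Moving to the para ring and one of the meta rings, the computed result is that the barrier in electronic energy above the separated molecules at ωB97M-V/def2-TZVP//B3LYP-D3(BJ)/def2-SVP in the gas phase for the 4-bromophenyl member, 2.2 kcal/mol, and that for the 3-(trifluoromethyl)phenyl member, 2.0 kcal/mol, are about the same. The other meta ring, the 3-cyanophenyl one, comes out in the calculation with a barrier for the 3-cyanophenyl member of 2.0 kcal/mol in electronic energy above the separated molecules at ωB97M-V/def2-TZVP//B3LYP-D3(BJ)/def2-SVP in the gas phase. The computed barriers cover a range of 1.4 kcal/mol between the lowest and the highest value of the barrier in electronic energy above the separated molecules at ωB97M-V/def2-TZVP//B3LYP-D3(BJ)/def2-SVP in the gas phase in the series.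

The next thing I check beside a barrier is the energy of the whole step, from the separated molecules to the ring product. Does it change from ring to ring along with the climb? Computed for all five, in rising order of the reaction energy in electronic energy between the separate, relaxed molecules of the two sides at ωB97M-V/def2-TZVP//B3LYP-D3(BJ)/def2-SVP in the gas phase: the 2-methoxyphenyl member, -70.4 kcal/mol; the pentafluorophenyl member, -69.3 kcal/mol; the 3-(trifluoromethyl)phenyl member, -68.0 kcal/mol, and the 4-bromophenyl member, -67.9 kcal/mol, and the 3-cyanophenyl member, -67.8 kcal/mol, about the same.

Then the geometry at the transition state, where C1 has to reach two different carbons. How close has it got to each? In the optimised structures, in rising order of the length of C1-C7 at the transition state: the 3-(trifluoromethyl)phenyl member, 2.15 Å, and the 3-cyanophenyl member, 2.15 Å, and the pentafluorophenyl member, 2.16 Å, and the 4-bromophenyl member, 2.17 Å, about the same; the 2-methoxyphenyl member, 2.21 Å. The other new bond is C1-C9. Take the two rings with an ortho group: C1-C9 at the transition state of the pentafluorophenyl member, 2.61 Å, is longer than C1-C7, 2.16 Å, and C1-C7 at the transition state of the 2-methoxyphenyl member, 2.21 Å, is shorter than C1-C9, 2.60 Å. The remaining three members have C1-C9 at 2.61 Å at the transition state of the 4-bromophenyl member, C1-C9 at 2.61 Å at the transition state of the 3-(trifluoromethyl)phenyl member and C1-C9 at 2.61 Å at the transition state of the 3-cyanophenyl member.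

Distances tell me where the atoms are, and I also want to know how much bonding is there. Bond orders are Wiberg bond orders in the IAO basis, at B3LYP-D3(BJ)/def2-SVP. How far has each new bond come at the transition state? For the step as a whole, the transition state is early in all five members. Bond by bond, the pentafluorophenyl ring gives this: C1-C9 stands at 23% of its change in bond order at the transition state of the pentafluorophenyl member, and C1-C7 stands at 26% of its change in bond order. The bromine ring comes next: C1-C9 stands at 24% of its change in bond order at the transition state of the 4-bromophenyl member, and C1-C7 stands at 26% of its change in bond order. Among the meta rings, C1-C9 stands at 24% of its change in bond order at the transition state of the 3-(trifluoromethyl)phenyl member, and C1-C7 stands at 27% of its change in bond order. C1-C9 stands at 24% of its change in bond order at the transition state of the 3-cyanophenyl member, and C1-C7 stands at 27% of its change in bond order. That leaves the methoxy ring, where C1-C9 stands at 22% of its change in bond order at the transition state of the 2-methoxyphenyl member, and C1-C7 stands at 23% of its change in bond order. C1-C7 and C1-C9 are about equally far along at the transition state of the 2-methoxyphenyl member.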